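I start with what is drawn. One molecule is `CC(=O)O[C:1]([CH:2]=[CH2:3])=[CH2:9]`. The ester oxygen sits on C1, an inner carbon of the chain C9, C1, C2, C3. C9 is bonded straight to C1. C3 lies at the far end, past C2. Both ends are methylene ends. The other molecule is `N#C[C:7]#[CH:4]`. The cyano group sits on C7. C4 carries one hydrogen. C7 and C4 are the two alkyne carbons.

Now the fork. The two ends of the chain must meet the two alkyne carbons, and I see exactly two ways to do that. I write down the para path: `CC(=O)O[C:1]([CH:2]=[CH2:3])=[CH2:9].N#C[C:7]#[CH:4]>>CC(=O)O[C:1]1=[CH:2][CH2:3][C:7](C#N)=[CH:4][CH2:9]1`. Here C3-C7 forms and C9-C4 forms. The new ring has six atoms, and C1 and C7 stand across it from each other. I write down the meta path: `CC(=O)O[C:1]([CH:2]=[CH2:3])=[CH2:9].N#C[C:7]#[CH:4]>>CC(=O)O[C:1]1=[CH:2][CH2:3][CH:4]=[C:7](C#N)[CH2:9]1`. Here C3-C4 forms and C9-C7 forms. Now only C9 stands between C1 and C7. The rest of the bookkeeping is shared. C2-C1 rises to a double bond. C3-C2 and C1-C9 drop to single bonds. The alkyne bond between C4 and C7 stays in the ring as a double bond.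

What could tell the two apart? The forecaster reasoned that the ester oxygen would make the chain a moderate donor. It reasoned that the oxygen on C1 would give C9 the big coefficient of the donating orbital. It reasoned that the cyano group would give C4 the big coefficient of the accepting orbital. The forecaster expected that C9 would pair with C4 as big with big on the para path. The forecaster argued that the meta path would mismatch the coefficients. The forecaster judged that the para path would have the lower barrier.

Energies next. Unless something else is named, barriers are counted from the separated molecules and given in electronic energy, in the gas phase, at ωB97M-V/def2-TZVP//B3LYP-D3(BJ)/def2-SVP. The blind forecast that the para path would have the lower barrier does not hold: the barrier in electronic energy above the separated molecules at ωB97M-V/def2-TZVP//B3LYP-D3(BJ)/def2-SVP in the gas phase on the meta path, 18.6 kcal/mol, and that on the para path, 18.5 kcal/mol, are about the same.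

How far apart do the two paths lie? The barrier in electronic energy above the separated molecules at ωB97M-V/def2-TZVP//B3LYP-D3(BJ)/def2-SVP in the gas phase of the para path and that of the meta path lie 0.1 kcal/mol apart, which counts as about the same. The para path and the meta path lie too close to name a winner.

I go on to the transition states. In each one the reacting atoms form a ring of six atoms. Where does each stand on its path? The transition state is early in both paths.

I need the terms for the bonds and the atoms. The bond orders are of Wiberg's kind, in the IAO basis and the charges are IAO charges, at B3LYP-D3(BJ)/def2-SVP.

I take the para pair of forming bonds. C9-C4 is further along than C3-C7 at the para transition state. I take the meta pair. C3-C4 is further along than C9-C7 at the meta transition state.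

I want one number per path for how evenly its two forming bonds have come. The synchronicity at the meta transition state, 0.73, is larger than that at the para transition state, 0.63.

What do the two paths share at this point? The two paths are about the same in the mean share of their change in bond order that the two forming bonds have made, the charge on C3 and the charge on C9, all at the transition state.

I turn to the two alkyne carbons, the atoms that swap partners between the paths. The meta transition state has C4 with a charge of -0.14 e at the meta transition state and C7 with a charge of -0.07 e. The rival path shows C4 with a charge of -0.12 e at the para transition state and C7 with a charge of -0.10 e.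

Now the products. The reaction energy in electronic energy between the separate, relaxed molecules of the two sides at ωB97M-V/def2-TZVP//B3LYP-D3(BJ)/def2-SVP in the gas phase on the meta path, -70.0 kcal/mol, and that on the para path, -70.1 kcal/mol, are about the same.

One more pair of barriers remains for me to read, from the calculation that gave the geometries. The barrier in electronic energy above the separated molecules at B3LYP-D3(BJ)/def2-SVP in the gas phase on the para path, 12.4 kcal/mol, is lower than that on the meta path, 13.7 kcal/mol.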